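As drawn, the acid `C[C:4](=O)[OH:5]` carries on C4 a methyl group, a carbonyl oxygen and the hydroxyl oxygen O5. The allene `C=[C:6]=[CH:1]C` has C6 as its central carbon, flanked by an unlabelled methylene end and by C1, which bears one hydrogen and a methyl group. In the product `C=[C:6]([OH:5])[CH:1](C)[C:4](C)=O` the acetyl carbon C4 is attached to C1 and the hydroxyl group sits on C6, whose double bond to the methylene end remains. Two bonds form, C4-C1 and O5-C6, and one bond, C4-O5, breaks. C1-C6 drops to a single bond. The hydrogen on O5 is bonded to O5 on both sides of the equation. The reacting atoms C4, O5, C6 and C1 make up a ring of four atoms at the transition state.

From the structures alone, the forecaster reasoned that a four-centre exchange of this kind lacks any special stabilisation of its cyclic array. It reasoned further that the acyl carbon-oxygen bond is a strengthened one that would have to give way while the new bonds are still incomplete. A high barrier was therefore expected. On the sequence, the forecaster pictured C1 as the donor end of the allene and C4 as the electrophile, so that the carbon-carbon bond should lead and the oxygen should swing over to C6 only afterwards. The forecaster argued that the acyl carbon-oxygen bond would need a long stretch to let O5 reach C6, so that the saddle point should come late. Charge separation beyond the saddle point was thought to split the descent into two recognisable stages.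

Two conventions are needed for what comes next: the level is B3LYP-D3(BJ)/def2-SVP in the gas phase and the energies are given in electronic energy, unless something else is named; a barrier is counted from the complex of the two partners, and bond orders are Wiberg bond orders in the IAO basis.

The place to look on the climb is the four-membered array itself, with its two incipient contacts and the acyl carbon-oxygen bond between them. 26% into the stretch of the path in which the bonds change, the electronic energy at B3LYP-D3(BJ)/def2-SVP in the gas phase stands at 57.4 kcal/mol above the complex of the two partners; C4-C1 is 2.13 Å long (bond order 0.27), O5-C6 is 1.91 Å long (0.29), C4-O5 is 1.54 Å long (0.74). A little further on lies the saddle point, and the calculation locates it precisely: the transition state comes at 33% of the stretch of the path in which the bonds change. Concerning its position, the blind forecast that the transition state would be late does not hold: judged by how far the bond changes have come, the transition state is early.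

What does the climb cost? The optimised path has a 59.3 kcal/mol barrier in electronic energy above the complex of the two partners at B3LYP-D3(BJ)/def2-SVP in the gas phase. A single-point refinement on the same geometries yields a 61.6 kcal/mol barrier in electronic energy above the complex of the two partners at ωB97M-V/def2-TZVP//B3LYP-D3(BJ)/def2-SVP in the gas phase. Against these values, the blind forecast of 45.0 kcal/mol for the barrier in electronic energy above the complex of the two partners at B3LYP-D3(BJ)/def2-SVP in the gas phase was 14.3 kcal/mol too low.

The next matter is the sequence of bond changes. For the two bonds at the acyl carbon the analysis is definite: along the path C4-C1 and C4-O5 change together. For the two forming bonds, the blind forecast that C4-C1 would change before O5-C6 along the path stays open: the calculation does not settle it.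

What remains is the product end of the stretch, where the enol hydroxyl group and the new ketone linkage can be inspected. 100% into the stretch of the path in which the bonds change, the electronic energy at B3LYP-D3(BJ)/def2-SVP in the gas phase stands at 1.7 kcal/mol below the complex of the two partners; C4-C1 is 1.56 Å long (bond order 0.92), O5-C6 is 1.38 Å long (1.00), C4-O5 is 2.28 Å long (0.04). On the profile of the path as a whole, the blind forecast that the path would run in two stages does not hold: the path has a single stage.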